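The forecaster had before it the drawn reaction `C[CH:3](O)[CH2:8][CH2:9][C:7](=O)CO>>C[CH:3](O)[C:7](=O)CO.[CH2:9]=[CH2:8]`, the list of bonds that change, and the level and medium of the calculation. It had no geometry of the saddle point and no energy.

What can be read off the structures is soon told. In the reactant `C[CH:3](O)[CH2:8][CH2:9][C:7](=O)CO`, C3 bears a methyl group and a hydroxyl group, and C7 is the carbon of the keto group, which carries a hydroxymethyl group on its other side. Two methylene carbons, C8 and C9, stand between them. In the products, C3-C7 is a new bond, C3-C8 breaks, C9-C7 breaks, and C9-C8 rises to a double bond in `C=C`, which leaves `CC(O)C(=O)CO` as the other product. The four reacting atoms form a ring of four at the transition state.

The forecaster reasoned that a four-centre fragmentation of this kind gets no help from orbital symmetry. It reasoned that bond breaking would be only partly paid back by bond forming, so the barrier should be very high. The forecaster thought that the keto group on C7 and the hydroxyl group on C3 could lend only a faint polar help. On the geometry, it expected the ring to look like a distorted square, with the forming bond and the breaking bond at C7 both stretched to much the same distance. The forecaster judged that the product side should lie above the reactant, and it thought that the four-centre geometry would nevertheless keep forming and breaking in balance. The transition state was therefore expected to be central.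

Now the geometry of the calculation. The saddle point shows 2.03 Å for C3-C7 and 2.43 Å for C3-C8 and 1.75 Å for C9-C7 at the transition state. On the two breaking bonds: C3-C8 at the transition state, 2.43 Å, is longer than C9-C7, 1.75 Å.

How far has each bond changed in this one picture? For what follows, by bond order is meant the Wiberg bond order in the IAO basis, by charge the IAO charge, at B3LYP-D3(BJ)/def2-SVP on the data set's geometries. The calculation gives C3-C7 with a bond order of 0.44 at the transition state, C3-C8 with a bond order of 0.21 and C9-C7 with a bond order of 0.59. The link between the two methylene carbons appears as C9-C8 with a bond order of 1.26. In shares of the whole change, C3-C7 stands at 46% of its change in bond order, and C3-C8 stands at 78% of its change in bond order. For the bond at the keto carbon, C9-C7 stands at 40% of its change in bond order. On the two bonds at C3: at the transition state, C3-C8 is further along than C3-C7. Over the ring, the three forming and breaking bonds have made 55% of their change in bond order on average at the transition state. The charges on the two carbons that join come out as C3 with a charge of 0.04 e and C7 with a charge of 0.30 e.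

The energies need a convention: what follows is electronic energy at B3LYP-D3/TZVP in the gas phase wherever nothing else is named, with each barrier counted from the reactant as the data set optimised it on its own. The RGD1 data set reports no path followed from this saddle point at a DFT level; it assigned the saddle point to this reaction with a trained classifier; the energies, at B3LYP-D3/TZVP, are the set's own, and the bond orders and charges are ours, at B3LYP-D3(BJ)/def2-SVP on the set's geometries. For the forward step the calculation gives a 95.0 kcal/mol barrier in electronic energy at B3LYP-D3/TZVP in the gas phase (above the reactant as the data set optimised it on its own). Between the two sides it gives a reaction energy in electronic energy at B3LYP-D3/TZVP in the gas phase (between the molecules of the two sides, each as the data set optimised it on its own) that comes to 32.5 kcal/mol. For the back reaction, ethylene adding to the hydroxy ketone, it gives a 62.5 kcal/mol reverse barrier in electronic energy at B3LYP-D3/TZVP in the gas phase (above the separate products, each as the data set optimised it on its own).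

There remain the four items of the forecast, one by one. On the height of the barrier: the blind forecast of 82.0 kcal/mol for the barrier in electronic energy at B3LYP-D3/TZVP in the gas phase (above the reactant as the data set optimised it on its own) came out 13.0 kcal/mol too low. On the forming bond: the blind forecast of 2.15 Å for C3-C7 at the transition state came out 0.12 Å too long, which counts as a hit. On the breaking bond at the keto carbon: the forecast of 2.20 Å for C9-C7 came out 0.45 Å too long. On the position of the transition state: the blind forecast that the transition state would be central holds: the transition state is central.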